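In `c1ccc([N-:3][N+:6]#[CH:7])cc1.CN(C)[C:5]#[N:9]>>CN(C)[c:5]1[n:3](-c2ccccc2)[n:6][cH:7][n:9]1`, a phenyl group sits on N3 and a dimethylamino group sits on C5, while C7 carries one hydrogen and N9 carries no substituent. The step drawn here, read from left to right, is a 1,3-dipolar cycloaddition of a nitrile imine to a nitrile. The left side holds two separate molecules. The nitrile imine is an open chain of N3, N6 and C7, with a formal negative charge on N3, a formal positive charge on N6 and a triple bond between N6 and C7. The nitrile has its triple bond between C5 and N9. The right side holds one neutral molecule, the triazole `CN(C)[c:5]1[n:9][cH:7][n:6][n:3]1-c1ccccc1`, whose ring of five atoms runs from C5 through N3, N6, C7 and N9 and back to C5. Two bonds are new on the product side: C7-N9 joins the carbon end of the nitrile imine to the nitrogen of the nitrile, and N3-C5 joins the nitrogen end of the nitrile imine to the carbon of the nitrile. The drawing shows no bond that breaks: C7-N6 and N9-C5 are triple bonds on the left side and ring bonds on the right. Neither formal charge remains in the product. In the ring, N3 with its phenyl group and C5 with its dimethylamino group are neighbours, and C7 with its hydrogen lies between N6 and N9. All energies are electronic energies in the gas phase; a reaction energy is the difference between the separate, relaxed molecules of the two sides; only the level of the energy changes: the geometries are those of B3LYP-D3(BJ)/def2-SVP. For this step the calculation gives a reaction energy of -82.4 kcal/mol at M06-2X/def2-TZVP and of -86.2 kcal/mol at ωB97M-V/def2-TZVP; the shift is -3.8 kcal/mol. For this class (63 counted steps), the shift has its median at -2.6 kcal/mol; -3.4 kcal/mol to -1.9 kcal/mol holds eight of ten; this step, one of those counted, lies under that span. With a further step of this class in hand, its reaction energy at M06-2X/def2-TZVP less 2.6 kcal/mol stands for the one at ωB97M-V/def2-TZVP, give or take 0.8 kcal/mol (how far the span above reaches from its median); that margin is on the change of level alone. On this step: -82.4 kcal/mol less 2.6 kcal/mol gives -85.0 kcal/mol, where ωB97M-V/def2-TZVP gives -86.2 kcal/mol, 1.2 kcal/mol away, outside the margin.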